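`C[Si](C)(C)C[C@H:5](C)[C:8](=O)[N:4]=[N+:9]=[N-:7]>>C[Si](C)(C)C[C@H:5](C)[N:4]=[C:8]=O.[N:9]#[N:7]`

`COC[C@H:5](C)[C:8](=O)[N:4]=[N+:9]=[N-:7]>>COC[C@H:5](C)[N:4]=[C:8]=O.[N:9]#[N:7]`

One class holds both reactions shown: taken from left to right as drawn, either one is a Curtius rearrangement.

One change separates the two structures: the group on C5 is (trimethylsilyl)methyl in the (trimethylsilyl)methyl member and methoxymethyl in the methoxymethyl member. Left-hand side, each member: a single molecule, where C5 is bonded to the carbonyl carbon C8, and C8 carries the azide chain N4, N9, N7, with N4 on C8 and N7 at the free end. Right-hand side, each member: two molecules, an isocyanate, with C5 bonded to N4 and N4 double-bonded to C8, plus dinitrogen, made of N9 and N7. Same bookkeeping for both members. New on the right: C5-N4. Gone on the right: C5-C8 and N4-N9. C8-N4 is drawn single on the left and rises to a double bond on the right. N9-N7 is drawn double on the left and triple on the right. Now the varied group. It sits on C5, an atom whose bonds change, on both sides: its methylene carbon is bonded directly to C5. Next to C5 on the left-hand side stands C8; on the right-hand side, N4. The silicon of the one member and the oxygen of the other are each bonded to that methylene carbon, one atom out from C5.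

Right-hand side less left-hand side, taken between the separate, relaxed molecules of the two sides: that is either member's reaction energy; what is compared throughout is the electronic reaction energy at B3LYP-D3(BJ)/def2-SVP; structures are not part of the comparison: reactants and products are the gas-phase ones in both media; lower means more negative or less positive, and a lower member is named only where the two differ by more than 1.0 kcal/mol. In the gas phase, -44.5 kcal/mol is computed as the reaction energy of the (trimethylsilyl)methyl member, -46.1 kcal/mol as that of the methoxymethyl member: the methoxymethyl member is lower in reaction energy by 1.6 kcal/mol. In a conductor-like polarizable continuum model of acetonitrile the reaction energy of the (trimethylsilyl)methyl member is -44.2 kcal/mol and that of the methoxymethyl member -46.1 kcal/mol: the methoxymethyl member is lower in reaction energy by 1.9 kcal/mol. On paper, the methoxymethyl member's reaction forwards and the (trimethylsilyl)methyl member's backwards add up to an exchange, whose energy is the methoxymethyl member's reaction energy less the (trimethylsilyl)methyl member's. The shifts from the gas phase to the conductor-like model of acetonitrile are +0.3 kcal/mol (the (trimethylsilyl)methyl member) and 0.0 kcal/mol (the methoxymethyl member); the difference was -1.6 kcal/mol and becomes -1.9 kcal/mol: a change of 0.3 kcal/mol. From 203 reactions of this class 297 pairs were formed and counted: this change of medium shifts a reaction energy by 0.6 kcal/mol and the difference within a pair by 0.4 kcal/mol, median sizes; in eight pairs out of ten the difference changes by at most 0.9 kcal/mol; ranking is possible in the gas phase for 148 pairs: in the conductor-like model of acetonitrile the ranking comes out the same in 124, opposite in none, too close to call in 24; this pair is part of that count. Given a further pair from this class, the difference in the gas phase is kept as the estimate in the conductor-like model of acetonitrile, with 0.9 kcal/mol either way covering eight cases out of ten; the ranking is kept in 124 of 148 ranked pairs; the 0.4 kcal/mol of a difference compares with 0.6 kcal/mol for a reaction energy on its own: larger, though not double; whether the continuum model is right in itself, these counts do not say. In this pair the difference changes by 0.3 kcal/mol, within the rule's 0.9 kcal/mol; in the gas phase as in the conductor-like model of acetonitrile, the lower reaction energy belongs to the methoxymethyl member.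

How often such an estimate holds was counted on some computed cases of the class; for further cases it may hold less often.

B3LYP-D3(BJ)/def2-SVP puts the gas-phase reaction energies too high: on the same geometries ωB97M-V/def2-TZVP gives -53.7 kcal/mol for the (trimethylsilyl)methyl member and -55.1 kcal/mol for the methoxymethyl member.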